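Start with the groups you can read off this reaction as drawn: `N/[N:1]=[C:6](N)\[C:4](O)=[CH:7]/N>>N[N:1]1[C:6](N)=[C:4](O)[CH:7]1N`. A class means here the same pattern of bonds that form, break or change their order, between the same elements; its members are steps of two public data sets, computed anew. What sits on each reacting atom of the reactant, `N/[CH:7]=[C:4](O)\[C:6](N)=[N:1]/N`? You have a chain of four atoms, N1, C6, C4 and C7, with a double bond at each end of it: N1 is double-bonded to C6, C4 is double-bonded to C7, and a single bond joins C6 to C4. N1 carries an amino group, which puts a nitrogen-nitrogen bond right at the end of the chain. C6 carries an amino group too. C4 carries a hydroxyl group. C7, at the other end, carries an amino group and one hydrogen. So each of the four atoms has a substituent, and three of the four substituents are amino groups.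

Which bond must form? The two ends of the chain are the atoms to join, within one molecule, and no partner takes part. C7-N1 forms, and none breaks. C4-C7 drops to a single bond, C6-C4 rises to a double bond, and C6-N1 drops to a single bond. At the saddle point the reacting atoms form a ring of four atoms.

And what is new in the product, `N[C:6]1=[C:4](O)[CH:7](N)[N:1]1N`? You now have a four-membered ring, closed by the nitrogen-carbon bond between N1 and C7, with its one double bond between C6 and C4. N1 bears its amino group and two ring bonds, C6 its amino group, C4 its hydroxyl group, and C7 its amino group and its hydrogen.

Geometries from B3LYP-D3(BJ)/def2-SVP; on them electronic energies in the gas phase, barriers from the minimum at the reactant end of the path. -2.4 kcal/mol: by so much this step's barrier moves from M06-2X/def2-TZVP, 68.5 kcal/mol, to ωB97M-V/def2-TZVP, 66.1 kcal/mol. Over 261 steps of the class, computed alike, that change has a median of -1.6 kcal/mol; its middle eight tenths run from -2.2 kcal/mol to -1.2 kcal/mol: this step lies under the lower end of that span. The barrier at M06-2X/def2-TZVP with the class's median added came within 0.6 kcal/mol of the barrier at ωB97M-V/def2-TZVP in eight of ten or more of these steps: allow for as much on a next step of the class. For this step the sum is 66.9 kcal/mol and the barrier at ωB97M-V/def2-TZVP 66.1 kcal/mol: 0.8 kcal/mol apart, outside the allowance; taken as it is, the barrier at M06-2X/def2-TZVP misses that at ωB97M-V/def2-TZVP by 2.4 kcal/mol; this step is one of the 261 steps counted.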